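Student: In what sequence do the bonds change when `CC[C@@H](O)CC=O` rearranges to `CC[C@H]1O[C@@H]1CO`, and how high is the barrier?

Let us begin with what the drawing shows. With labels the reaction is `CC[C@@H]([OH:6])[CH2:9][CH:4]=[O:2]>>CC[C@H]1[O:6][C@@H:9]1[CH2:4][OH:2]`. The carbon that carries the ethyl group also carries the hydroxyl group, made of O6 and H6. Next to that carbon sits C9, a methylene carbon, and H9 is one of its hydrogens. C9 is bonded to the aldehyde carbon C4, whose oxygen is O2. In the product a three-membered ring holds O6, C9 and the ethyl-bearing carbon, and C4 has become a carbinol carbon outside that ring. Reading one side against the other gives the list of changes. O6-C9 forms, and the small ring closes with it. C9-H9 breaks and C4-H9 forms, so H9 passes from one carbon to its neighbour. O6-H6 breaks and O2-H6 forms, so H6 passes from one oxygen to the other. C4-O2 drops to a single bond. At the transition state the reacting atoms form a ring of six atoms.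

What would one expect from the structures alone? The forecaster reasoned that moving H6 from O6 to O2 should be the easy motion and should run ahead of the rest. It reasoned that a proton on O2 would make C4 ready to accept H9, and that removing H6 would make O6 a better partner for C9. The forecaster thought that the hard part would come only afterwards, with H9 shifting and the ring closing as the costly events. The path was therefore expected to run in two stages, with O2-H6 changing before C9-H9. The forecaster concluded that the transition state should sit toward the product side, since the costly events were expected to come late. It expected a very high barrier for a rearrangement of this kind.

Now to the calculation, with two conventions settled beforehand. On energies, what follows is electronic energy at B3LYP-D3(BJ)/def2-SVP in the gas phase wherever nothing else is named, with each barrier counted from the minimum at the reactant end of the path. On bonding, by bond order is meant the Wiberg bond order in the IAO basis.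

Look at the two hydrogens near the middle of the stretch, H9 almost fully transferred and H6 still between its old partner and its new one: at 51% of the stretch of the path in which the bonds change the electronic energy at B3LYP-D3(BJ)/def2-SVP in the gas phase is 71.8 kcal/mol above the minimum at the reactant end of the path, with C4-H9 at 1.16 Å (bond order 0.80), O6-C9 at 1.99 Å (0.50), O2-H6 at 1.23 Å (0.47), C9-H9 at 1.91 Å (0.08), O6-H6 at 1.24 Å (0.41). Set the pair of bonds to H9 beside the pair of bonds to H6 there. Along the path C9-H9 and C4-H9 change together. Concerning the sequence, the blind forecast that O2-H6 would change before C9-H9 along the path does not hold: along the path C9-H9 changes before O2-H6. As for the shape of the path, the forecast that the path would run in two stages does not hold: along the path the bonds change in one stage.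

Where does the top of the path lie? The transition state comes at 43% of the stretch of the path in which the bonds change. The blind forecast that the transition state would be late does not hold: judged by how far the bond changes have come, the transition state is central.

What remains to be watched is the small ring, and with it the distance from O6 to C9. Near the product end, at 95% of the stretch of the path in which the bonds change the electronic energy at B3LYP-D3(BJ)/def2-SVP in the gas phase is 34.7 kcal/mol above the minimum at the reactant end of the path, with C4-H9 at 1.11 Å (bond order 0.93), O6-C9 at 1.63 Å (0.85), O2-H6 at 0.98 Å (0.77), C9-H9 at 2.16 Å (0.00), O6-H6 at 1.70 Å (0.10).

Finally the height of the climb. The path's own top corresponds to a 75.0 kcal/mol barrier in electronic energy above the minimum at the reactant end of the path at B3LYP-D3(BJ)/def2-SVP in the gas phase. A single-point energy on the same geometries yields a 77.9 kcal/mol barrier in electronic energy above the minimum at the reactant end of the path at ωB97M-V/def2-TZVP//B3LYP-D3(BJ)/def2-SVP in the gas phase. On the height, the blind forecast of 65.0 kcal/mol for the barrier in electronic energy above the minimum at the reactant end of the path at B3LYP-D3(BJ)/def2-SVP in the gas phase came out 10.0 kcal/mol too low.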